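Look at the left side of `CC(=O)[N-:2][N+:1](C)=[CH2:6].Cl[C:3]#[CH:5]>>CC(=O)[N:2]1[N:1](C)[CH2:6][CH:5]=[C:3]1Cl`, and start with the groups. N2 carries an acetyl group and a formal negative charge; next to it, N1 carries a methyl group and a formal positive charge, and a double bond joins N1 to C6, a methylene end with two hydrogens. And the partner? It is a two-carbon alkyne, with a chlorine atom on C3, one hydrogen on C5, and a triple bond between them. The step drawn here, read from left to right, is a 1,3-dipolar cycloaddition of an azomethine imine to an alkyne. What do you find on the right side of the arrow? One molecule, `CC(=O)[N:2]1[C:3](Cl)=[CH:5][CH2:6][N:1]1C`, built on a five-membered ring of two nitrogens and three carbons, and neither nitrogen carries a formal charge there. Which bonds are new? C6-C5 forms, and N2-C3 forms. Look at how the ends pair up: C3, with its chlorine, meets N2, with its acetyl group, and C5, with its hydrogen, meets the methylene carbon C6. Which bonds are gone? The drawing breaks none outright: C6-N1 drops to a single bond, and C5-C3, triple on the left, stands as a double bond in the ring on the right. Reaction energies are differences between the separate, relaxed molecules of the two sides; both levels are run on one set of geometries, from B3LYP-D3(BJ)/def2-SVP; the comparison is of electronic energies in the gas phase. At B3LYP-D3(BJ)/def2-SVP this step's reaction energy is -64.1 kcal/mol; at ωB97M-V/def2-TZVP it is -62.7 kcal/mol; that is a shift of +1.4 kcal/mol. For this class (137 counted steps), the shift has a median of +1.7 kcal/mol, eight of ten from +0.7 kcal/mol to +2.8 kcal/mol; this step is among those counted and lies inside that span. Given a further step of the class, the class's rule gives that step's reaction energy at ωB97M-V/def2-TZVP as the one at B3LYP-D3(BJ)/def2-SVP plus 1.7 kcal/mol, usually to within 1.1 kcal/mol, as far as that span reaches from the median; the margin is on the shift between the two levels alone, not on how accurate either level is. For this step the rule yields -64.1 kcal/mol plus 1.7 kcal/mol, that is -62.4 kcal/mol; the value computed at ωB97M-V/def2-TZVP is -62.7 kcal/mol, a gap of 0.3 kcal/mol, inside the margin.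

How often such an estimate holds was counted on some computed cases of the class; for further cases it may hold less often.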